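Start with what you can read off the drawing: `CC(=O)[CH:3]=[N+:5]=[N-:2].C[C:7]#[C:9]C1CCC1>>CC(=O)[C@@H:3]1[N:5]=[N:2][C:7](C)=[C:9]1C1CCC1`. Look at the reacting atoms and their neighbours. C3 carries an acetyl group and one hydrogen, and it is bonded to N5, which is bonded to the end nitrogen N2. On the other molecule, C7 carries a methyl group and C9 carries a cyclobutyl group.

As drawn, from left to right, this step is a 1,3-dipolar cycloaddition of a diazo compound to an alkyne. Partner A is `CC(=O)[CH:3]=[N+:5]=[N-:2]`, which bears N2, C3 and N5, and partner B is `C[C:7]#[C:9]C1CCC1`, which bears C7 and C9. Which bonds have to change? Two bonds form, C3-C9 and N2-C7, and they close a ring of five atoms in the product. C3-N5 drops to a single bond. C9-C7, drawn triple in partner B, stands as a double bond in the ring.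

What would you expect from these groups? The forecaster reasoned that the acetyl group would draw electron density from C3 and make the dipole less nucleophilic there. The forecaster judged that the alkyl groups left the triple bond neither strongly electron-poor nor strongly electron-rich. The forecaster concluded that the two partners were not strongly polarized toward each other. The forecaster expected substituents on both alkyne carbons to push the barrier up, with the cyclobutyl group on C9 in the path of C3.

Which new bond should run further? The forecaster reasoned that the carbon end of the dipole was the more reactive terminus and that the carbon-carbon bond was the stronger one being made. The forecaster expected C3-C9 to be further along than N2-C7 at the transition state, with C3-C9 shorter and N2-C7 noticeably longer.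

Now go to the transition state, where the reacting atoms form a ring of five atoms. How long are the new bonds there? The optimised structure has lengths of 2.28 Å for C3-C9 and 2.20 Å for N2-C7 at the transition state. The forecast of 2.25 Å for C3-C9 proved 0.03 Å too short, which counts as a hit. The forecast of 2.45 Å for N2-C7 proved 0.25 Å too long.

Charges are IAO charges and bond orders are Wiberg bond orders in the IAO basis, at B3LYP-D3(BJ)/def2-SVP. How far has each new bond come? C3-C9 has made 29% of its change in bond order at the transition state, and N2-C7 has made 28% of its change in bond order. The blind forecast that C3-C9 would be further along than N2-C7 at the transition state stays open: the calculation does not settle it. In the same structure you find C3-N5 with a bond order of 1.25 at the transition state, C9-C7 with a bond order of 2.43 and N5-N2 with a bond order of 2.27. Where does that place the saddle point on the path? This is an early transition state, and along the path the bonds change in one stage.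

How high is the climb to that point? What follows is electronic energy at ωB97M-V/def2-TZVP on geometries from B3LYP-D3(BJ)/def2-SVP in the gas phase, with each barrier counted from the complex of the two partners, wherever nothing else is named. The climb comes out as a 25.4 kcal/mol barrier at ωB97M-V/def2-TZVP//B3LYP-D3(BJ)/def2-SVP in the gas phase, in electronic energy, above the complex of the two partners. The blind forecast of 20.0 kcal/mol for the barrier in electronic energy above the complex of the two partners at ωB97M-V/def2-TZVP//B3LYP-D3(BJ)/def2-SVP in the gas phase proved 5.4 kcal/mol too low.

What does it cost to bend each partner into shape? The electronic distortion energy of partner B at B3LYP-D3(BJ)/def2-SVP in the gas phase, 12.1 kcal/mol, is smaller than that of partner A, 22.5 kcal/mol. The 22.5 kcal/mol of electronic energy to distort partner A, the 12.1 kcal/mol of electronic energy to distort partner B and the electronic interaction energy of -20.0 kcal/mol between them add up to the barrier of 14.6 kcal/mol in electronic energy above the separated molecules at B3LYP-D3(BJ)/def2-SVP in the gas phase.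

The remaining question is where the step ends. The step ends with a reaction energy of -42.5 kcal/mol at ωB97M-V/def2-TZVP//B3LYP-D3(BJ)/def2-SVP in the gas phase, in electronic energy, between the minima at the two ends of the path.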